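`COC[C:3]1(COC)[N:4]=[N:8][CH2:7][S:2]1`

The bonds to look at are C7-N8 and N4-C3, in the reaction `COC[C:3]1(COC)[N:4]=[N:8][CH2:7][S:2]1>>COC[C-:3](COC)[S+:2]=[CH2:7].[N:4]#[N:8]`.

The step drawn here, read from left to right, is a loss of dinitrogen from a 2,5-dihydro-1,3,4-thiadiazole to a reactive thiocarbonyl ylide, which goes on to a thiirane in the Barton-Kellogg olefination.

The reactant `COC[C:3]1(COC)[N:4]=[N:8][CH2:7][S:2]1` is a ring of five atoms with two methoxymethyl groups on one carbon. Going round it, C3 is bonded to S2 and N4, N4 is double-bonded to N8, N8 is bonded to C7, and C7, a methylene carbon with two hydrogens, closes back to S2. Both methoxymethyl groups stand on C3, each joined through its methylene carbon, and C3 carries no hydrogen. Two bonds break, C7-N8 and N4-C3, and the ring opens at both. N4 and N8 leave as dinitrogen, `[N:4]#[N:8]`, where N8-N4 is a triple bond. The other product, `[CH2:7]=[S+:2][C-:3](COC)COC`, is an open chain with S2 between C3 and C7. C7-S2 rises to a double bond, and S2 bears a formal positive charge. The formal negative charge stands on C3, whose three bonded neighbours are S2 and the two methylene carbons. No bond appears between atoms that were unbonded in the ring.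

A reaction energy is the difference between the separate, relaxed molecules of the two sides; the energies are electronic, in the gas phase; both levels are run on one set of geometries, from B3LYP-D3(BJ)/def2-SVP. For this step the calculation gives a reaction energy of 7.6 kcal/mol at B3LYP/def2-SVP and of 9.9 kcal/mol at B3LYP-D3(BJ)/def2-SVP: the reaction energy shifts by +2.3 kcal/mol. In this class, with 31 steps counted, the median shift is +5.2 kcal/mol and eight of ten fall between +3.3 kcal/mol and +6.1 kcal/mol; among those counted, this step lies under that span. On a further step of the class, the estimate of the reaction energy at B3LYP-D3(BJ)/def2-SVP is the value at B3LYP/def2-SVP plus 5.2 kcal/mol, allowing 1.9 kcal/mol (how far the span above reaches from its median); that margin is on the change of level alone. On this step: 7.6 kcal/mol plus 5.2 kcal/mol gives 12.8 kcal/mol, where B3LYP-D3(BJ)/def2-SVP gives 9.9 kcal/mol; 2.9 kcal/mol apart, outside the margin. On the same geometries the more reliable ωB97M-V/def2-TZVP gives this step a reaction energy of +5.5 kcal/mol.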